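Start with what you can read off the drawings: `CO[C:5](C)=[C:7]=O` and `C[C:5](Cl)=[C:7]=O`, each meeting the aldehyde `CCC[CH:3]=[O:9]`. C5 carries a methyl group in both, and its second group is the one thing that differs: a methoxy group in one member, a chloro group in the other. Next to C5 stands C7, the carbon that carries the ketene oxygen. What has to happen? Two bonds form, C5-C3 and C7-O9, while C5-C7 drops to a single bond and C3-O9 drops to a single bond. Each product is drawn with a four-membered ring. The group that varies sits directly on C5, an atom that gains a bond.

What would you expect from the structures alone? The forecaster reasoned that O9 would approach C7 and that negative charge would then build on C5. The chloro group was expected to make C7 the better electrophile and to stabilise that charge. The methoxy group was expected to push electron density into the ketene and to repel the charge on C5. The forecaster concluded that the chloro member would have the lower barrier, and it guessed a size for the gap.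

Barriers are counted from the separated molecules; unless something else is named they are given in electronic energy, in the gas phase, at ωB97M-V/def2-TZVP//B3LYP-D3(BJ)/def2-SVP. On the order of the two members: the blind forecast that the chloro member would have the lower barrier does not hold: the barrier in electronic energy above the separated molecules at ωB97M-V/def2-TZVP//B3LYP-D3(BJ)/def2-SVP in the gas phase for the methoxy member, 15.4 kcal/mol, is lower than that for the chloro member, 20.9 kcal/mol. The blind forecast of 4.0 kcal/mol for the gap by which the chloro member would lie below the other, both barriers taken in electronic energy above the separated molecules at ωB97M-V/def2-TZVP//B3LYP-D3(BJ)/def2-SVP in the gas phase, came out 9.5 kcal/mol too large. Going from the methoxy group to the chloro group on C5, the barrier in electronic energy above the separated molecules at ωB97M-V/def2-TZVP//B3LYP-D3(BJ)/def2-SVP in the gas phase of the chloro member lies 5.5 kcal/mol above that of the methoxy member.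

Now look inside the two transition states. Take C5-C3, the bond that C5 itself forms. The calculation finds that C5-C3 at the transition state of the chloro member, 2.53 Å, is longer than that bond at the transition state of the methoxy member, 2.46 Å. For how far each bond has come, note that the bond orders are of Wiberg's kind, in the IAO basis, at B3LYP-D3(BJ)/def2-SVP. How far has C5-C3 come? Here the share of its change in bond order that C5-C3 has made at the transition state of the methoxy member, 21%, and that at the transition state of the chloro member, 24%, are about the same.

Now C7-O9, the other bond that forms, one atom along from the varied group. The optimised structures have it this way: C7-O9 at the transition state of the chloro member, 1.67 Å, is shorter than that bond at the transition state of the methoxy member, 1.89 Å, and the share of its change in bond order that C7-O9 has made at the transition state of the methoxy member, 33%, is smaller than that at the transition state of the chloro member, 50%. What about the two bonds within the chloro member? Computed side by side, at the transition state of the chloro member, C7-O9 is further along than C5-C3. As for the place of the saddle point on the path, the transition state is early in both members.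

Where does each step end? In the calculation, the reaction energy in electronic energy between the separate, relaxed molecules of the two sides at ωB97M-V/def2-TZVP//B3LYP-D3(BJ)/def2-SVP in the gas phase for the methoxy member, -43.3 kcal/mol, is lower than that for the chloro member, -39.4 kcal/mol.

Does the C5-C3 distance at the transition state go along with the barrier in this pair?

In this pair the lower barrier in electronic energy above the separated molecules at ωB97M-V/def2-TZVP//B3LYP-D3(BJ)/def2-SVP in the gas phase goes with the shorter C5-C3 distance at the transition state.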